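At the reactant end of the path the two partners are still separate molecules, `[CH:2]#[N+:4][NH-:1]` and `C[C:6](=[S:3])C1CC1`. One is an open chain of three heavy atoms: C2 carries one hydrogen and a triple bond to N4, which bears the positive charge, and N4 is joined to N1, which carries one hydrogen and the negative charge. In the other molecule C6 is doubly bonded to S3, and C6 also carries a methyl group and a cyclopropyl ring of three carbons.

The step as drawn is `[CH:2]#[N+:4][NH-:1].C[C:6](C1CC1)=[S:3]>>C[C@:6]1(C2CC2)[NH:1][N:4]=[CH:2][S:3]1`.

The step drawn here, read from left to right, is a 1,3-dipolar cycloaddition of a nitrile imine to a thiocarbonyl group.

Two new bonds are drawn: C2-S3 forms at one end of the chain and N1-C6 at the other. C2 and N1 are the two ends of the chain, and S3 and C6 are the two atoms of the thiocarbonyl group, so the five atoms C2, N4, N1, C6 and S3 close a ring. In that ring S3-C6 drops to a single bond, and C2-N4 is drawn double. C6 now has four different neighbours: the methyl group, the cyclopropyl ring, N1 and S3. The hydrogens stay on C2 and N1.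

Energies and bond orders come in from here. Energies are given in electronic energy at B3LYP-D3(BJ)/def2-SVP in the gas phase, unless something else is named, and a barrier is counted from the complex of the two partners. The bond orders are of Wiberg's kind, in the IAO basis. The atoms to watch are the pairs that the new bonds join, C2 with S3 and N1 with C6. 1% into the stretch of the path in which the bonds change, the electronic energy at B3LYP-D3(BJ)/def2-SVP in the gas phase stands at 3.4 kcal/mol above the complex of the two partners; C2-S3 is 2.99 Å long (bond order 0.06), N1-C6 is 2.79 Å long (0.06).

Where on the path does the transition state lie? The transition state comes at 33% of the stretch of the path in which the bonds change.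

How high does it stand? The calculation finds a barrier of 5.1 kcal/mol in electronic energy above the complex of the two partners at B3LYP-D3(BJ)/def2-SVP in the gas phase. Beside it stands a barrier of 6.1 kcal/mol in electronic energy above the complex of the two partners at ωB97M-V/def2-TZVP//B3LYP-D3(BJ)/def2-SVP in the gas phase.

How far have the bond changes come at the transition state? Judged by how far the bond changes have come at the transition state, 19% on average (under 40% early, over 60% late), the transition state is early; the per cent of the stretch says where it lies on the way, which is another measure.

Along the path the bonds change in one stage. Beyond the transition state, the same four atoms C2, S3, N1 and C6 come back into view. 73% into the stretch of the path in which the bonds change, the electronic energy at B3LYP-D3(BJ)/def2-SVP in the gas phase stands at 14.1 kcal/mol below the complex of the two partners; C2-S3 is 2.12 Å long (bond order 0.77), N1-C6 is 1.98 Å long (0.65).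

The point at 73% of that stretch is not the path's end: its energy stands 34.6 kcal/mol above the minimum at the product end of the path. For the step as a whole the calculation gives a reaction energy of -48.7 kcal/mol in electronic energy between the minima at the two ends of the path at B3LYP-D3(BJ)/def2-SVP in the gas phase.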